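Notes to self on this step. Groups first, from the drawing: `[CH3:7][OH:9].COC(OC)/[CH:1]=[N:2]/C>>[CH2:7]=[O:9].COC(OC)[CH2:1][NH:2]C`. C1 carries one hydrogen and sits next to a carbon with two methoxy groups. N2 carries a methyl group and is double bonded to C1. On the other partner, C7 carries three hydrogens, one of them H7, and O9 carries H9.

The step drawn here, read from left to right, is an uncatalysed transfer of two hydrogens from an alcohol to an imine.

H7 moves from C7 to C1: H7-C7 breaks, H7-C1 forms. H9 moves from O9 to N2: O9-H9 breaks, H9-N2 forms. C7-O9 rises to a double bond, and C1-N2 drops to a single bond.

The forecaster reasoned that both hydrogens would move through one cyclic arrangement of C7, O9, H9, N2, C1 and H7. It expected one transition state and one continuous stage. The forecaster judged the alcohol a poor hydride donor. It expected the hydride move to be the hard part. The barrier should also be raised by the lack of any metal, acid or base to polarise either partner. The forecaster assumed the surroundings would offer no stabilisation of any charge separation. The forecaster expected O9-H9 to begin lengthening first, because H9 would already be close to N2 in the complex. H9-N2 would reach its final length only as the hydride moved. The forecaster pictured both hydrogens roughly half transferred at the transition state, so that state should sit near the middle of the path.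

Ground rules before any energy: what follows is electronic energy at B3LYP-D3(BJ)/def2-SVP in the gas phase wherever nothing else is named, with each barrier counted from the complex of the two partners. And bond orders are Wiberg bond orders in the IAO basis.

Where does the transition state lie? The transition state comes at 45% of the stretch of the path in which the bonds change. Take H7 between C7 and C1, and H9 between O9 and N2, at that point: 45% into the stretch of the path in which the bonds change, the electronic energy at B3LYP-D3(BJ)/def2-SVP in the gas phase stands at 31.1 kcal/mol above the complex of the two partners; H7-C1 is 1.52 Å long (bond order 0.33), H9-N2 is 1.16 Å long (0.58), H7-C7 is 1.28 Å long (0.59), O9-H9 is 1.34 Å long (0.31). For its position, the blind forecast that the transition state would be central holds: judged by how far the bond changes have come at the transition state, 49% on average (under 40% early, over 60% late), the transition state is central; the per cent of the stretch says where it lies on the way, which is another measure.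

The climb to that saddle comes out as a barrier in electronic energy above the complex of the two partners at ωB97M-V/def2-TZVP//B3LYP-D3(BJ)/def2-SVP in the gas phase that comes to 37.8 kcal/mol. Right beside it stands a barrier in electronic energy above the complex of the two partners at B3LYP-D3(BJ)/def2-SVP in the gas phase that comes to 31.1 kcal/mol. The blind forecast of 44.0 kcal/mol for the barrier in electronic energy above the complex of the two partners at B3LYP-D3(BJ)/def2-SVP in the gas phase was 12.9 kcal/mol too high.

Do O9-H9 and H9-N2 change together or one after the other? O9-H9 is half changed at 40% of the stretch of the path in which the bonds change, and H9-N2 is half changed at 40% of that stretch. The blind forecast that O9-H9 would change before H9-N2 along the path stays open: the calculation does not settle it. Around H7, H7-C7 is half changed at 50% of the stretch of the path in which the bonds change, and H7-C1 is half changed at 51% of that stretch. As for the overall shape, the blind forecast that the path would run in one stage holds: the path has a single stage.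

Next, the former H7 on C1 and the former H9 on N2. 97% into the stretch of the path in which the bonds change, the electronic energy at B3LYP-D3(BJ)/def2-SVP in the gas phase stands at 8.8 kcal/mol above the complex of the two partners; H7-C1 is 1.12 Å long (bond order 0.86), H9-N2 is 1.02 Å long (0.86), H7-C7 is 1.95 Å long (0.06), O9-H9 is 1.84 Å long (0.05). At 97% of that stretch the path is not yet at its end: the energy there lies 6.8 kcal/mol above the minimum at the product end of the path. The step comes with a 2.0 kcal/mol reaction energy in electronic energy between the minima at the two ends of the path at B3LYP-D3(BJ)/def2-SVP in the gas phase.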